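`Cl[c:1]1o[cH:6][cH:2][cH:9]1.C[N:8]=[O:5]>>C[N:8]1[C@@H:6]2O[C@@:1](Cl)([CH:9]=[CH:2]2)[O:5]1`

`CC[c:1]1o[cH:6][cH:2][cH:9]1.C[N:8]=[O:5]>>CC[C@:1]12O[C@H:6]([CH:2]=[CH:9]1)[N:8](C)[O:5]2`

The two reactions shown share their class: either one, taken from left to right as drawn, is a hetero-Diels-Alder reaction of a diene with a heterodienophile.

One change separates the two drawings: C1 carries a chlorine atom in the chloro member and an ethyl group in the ethyl member. Left-hand side of each member: the substituted furan plus nitrosomethane. In the furan ring, C1 and C6 are the two carbons bonded to the ring oxygen, with C9 on C1 and C2 on C6; the double bonds are drawn as C9-C1 and C6-C2. In nitrosomethane, N8 bears the methyl group and is double-bonded to O5. Right-hand side: one bicyclic adduct, with C1 and C6 as bridgeheads linked by three bridges: the ring oxygen, C9 and C2, and O5 and N8. New bonds, the same pair in both members: C6-N8 forms and C1-O5 forms. Gone are the old double bonds: C6-C2 drops to a single bond, C9-C1 drops to a single bond, and N8-O5 drops to a single bond. C2-C9 rises to a double bond. A six-membered ring now runs through C1, C9, C2, C6, N8 and O5. The changed group sits directly on C1, on both sides: an atom whose bonds change. On the left C1 is a furan ring carbon; on the right it is the bridgehead bonded to O5.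

The four numbers rest on the structures optimised in the gas phase; the level B3LYP-D3(BJ)/def2-SVP and electronic energy are common to the four reaction energies; for both members the reaction energy is taken between the separate, relaxed molecules of the two sides, right-hand side less left-hand side; lower means more negative or less positive, and a lower member is named only where the two differ by more than 1.0 kcal/mol.

In the gas phase, -4.8 kcal/mol is computed as the reaction energy of the chloro member, -6.0 kcal/mol as that of the ethyl member; the ethyl member's reaction energy is the lower of the two, by 1.2 kcal/mol.

In a conductor-like polarizable continuum model of acetonitrile the reaction energy of the chloro member is -5.1 kcal/mol and that of the ethyl member -6.1 kcal/mol; neither is named as the lower, since 1.0 kcal/mol is too close to call.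

The difference, the ethyl member's reaction energy less the chloro member's, is itself a reaction energy: that of a formal exchange, the ethyl member's reaction run forwards and the chloro member's run backwards.

The chloro member's reaction energy shifts by -0.3 kcal/mol between the gas phase and the conductor-like model of acetonitrile; the ethyl member's shifts by -0.1 kcal/mol; the difference reads -1.2 kcal/mol in the gas phase and -1.0 kcal/mol in the conductor-like model of acetonitrile and so changes by 0.2 kcal/mol.

In this class, where 479 pairs of 470 reactions are counted, one reaction energy shifts by 2.1 kcal/mol and a pair's difference by 0.6 kcal/mol (median sizes); in eight pairs out of ten the difference changes by 1.3 kcal/mol at most; 337 pairs can be ranked in the gas phase, and in the conductor-like model of acetonitrile the ranking is unchanged in 318, reversed in 1 and lost, as too close, in 18; this pair is part of that count.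

For one more pair from the class, estimate the difference in the conductor-like model of acetonitrile by the one in the gas phase; eight times out of ten the two lie within 1.3 kcal/mol; in 318 of the 337 ranked pairs the lower member stays the same; single reaction energies are shifted at least twice as much, 2.1 kcal/mol against 0.6 kcal/mol in the median; what is measured is the change of medium, not the error of the continuum model.

In this pair the difference changes by 0.2 kcal/mol, within the rule's 1.3 kcal/mol; the ranking that can be given in the gas phase, with the ethyl member lower, is too close to call in the conductor-like model of acetonitrile.

How often such an estimate holds was counted on some computed cases of the class; for further cases it may hold less often.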